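`CC[N+:1](=[CH2:8])[O-:5].C[C:3](C)=[CH2:9]`

The bonds we have to make are C8-C9 and O5-C3, and the step on the board carries both of them: `CC[N+:1](=[CH2:8])[O-:5].C[C:3](C)=[CH2:9]>>CC[N:1]1[CH2:8][CH2:9][C:3](C)(C)[O:5]1`. The step drawn here, read from left to right, is a 1,3-dipolar cycloaddition of a nitrone to an alkene. Let us read the two sides slowly, atom by atom, and take the nitrone `[CH2:8]=[N+:1]([O-:5])CC` to begin with. N1 carries the ethyl group and a formal positive charge. It is joined to C8 by a double bond and to O5 by a single bond. O5 holds the formal negative charge. Now the alkene `[CH2:9]=[C:3](C)C`. C3 carries two methyl groups and is joined by a double bond to C9, the methylene end.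

On the right of the arrow, in `CC[N:1]1[CH2:8][CH2:9][C:3](C)(C)[O:5]1`, we find no formal charges at all. C8-C9 forms between the two methylene carbons, and O5-C3 forms between the oxygen and the carbon with the two methyl groups. C8-N1 drops to a single bond. C9-C3 drops to a single bond. N1 keeps its ethyl group, C3 keeps both methyl groups, and N1 stays joined to O5. The product holds a ring of five atoms: N1, C8, C9, C3 and O5.

We have two new bonds to follow along one path, and we fix our terms at the board. For what comes now, energies are given in electronic energy at B3LYP-D3(BJ)/def2-SVP in the gas phase, unless something else is named, and a barrier is counted from the complex of the two partners. Likewise, by bond order is meant the Wiberg bond order in the IAO basis.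

We watch the pairs C8 and C9, O5 and C3. Once 2% of the stretch of the path in which the bonds change lies behind, the electronic energy at B3LYP-D3(BJ)/def2-SVP in the gas phase has come to 6.2 kcal/mol above the complex of the two partners; C8-C9 measures 2.76 Å (bond order 0.05), O5-C3 measures 2.59 Å (0.05).

Where does the transition state lie? The transition state is reached at 46% of the stretch of the path in which the bonds change. How high does it stand? The calculation gives a barrier above the complex of the two partners, in electronic energy at B3LYP-D3(BJ)/def2-SVP in the gas phase that comes to 15.0 kcal/mol. Beside it stands a barrier above the complex of the two partners, in electronic energy at ωB97M-V/def2-TZVP//B3LYP-D3(BJ)/def2-SVP in the gas phase that comes to 18.6 kcal/mol.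

How far have the two forming bonds come at the transition state? The two forming bonds have made 36% of their change in bond order at the transition state, on average: by that measure (under 40% early, over 60% late) it is early; where it lies on the way, in per cent of the stretch, is another measure. The path runs in one stage.

We turn back to C8-C9 and O5-C3. Once 49% of the stretch of the path in which the bonds change lies behind, the electronic energy at B3LYP-D3(BJ)/def2-SVP in the gas phase has come to 14.8 kcal/mol above the complex of the two partners; C8-C9 measures 2.12 Å (bond order 0.45), O5-C3 measures 2.17 Å (0.33). The path goes on beyond the point at 49% of that stretch: the energy there is still 39.2 kcal/mol above the minimum at the product end of the path. The calculation finds a reaction energy between the minima at the two ends of the path, in electronic energy at B3LYP-D3(BJ)/def2-SVP in the gas phase that comes to -24.4 kcal/mol.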